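I start from the drawing: `Clc1ccccc1[C:11](=[CH2:1])/[CH:8]=[CH:4]\[CH:10]=[CH:7]/[CH3:3]>>Clc1ccccc1/[C:11]([CH3:1])=[CH:8]/[CH:4]=[CH:10]\[CH:7]=[CH2:3]`. The forecaster pictured a helically twisted chain with H3 passing along it. I read the ends for myself. H3 sits on C3, the methyl carbon. C1 is the terminal methylene carbon, bonded to C11. So H3-C3 breaks and H3-C1 forms. The chain between them runs C3, C7, C10, C4, C8, C11, C1. Three of its bonds are drawn single in the reactant: C3-C7, C10-C4 and C8-C11 each rise to a double bond. The other three are drawn double: C7-C10, C4-C8 and C11-C1 each drop to a single bond. The chlorinated ring stands on C11, with its chlorine ortho to that link. I commit to that reading.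

As drawn, from left to right, this step is a [1,7]-sigmatropic hydrogen shift.

Now the forecast, one thought at a time. The forecaster reasoned that the product should be the more stable side because the ring would be conjugated with the full triene. It thought the ortho chlorine would twist the ring and keep that gain in check. The forecaster concluded that the transition state should be central. It expected H3-C1 to be a little longer than H3-C3 at that point. The forecaster reasoned that the helical geometry would be accessible. It argued that the large cyclic array of electrons should ease the barrier. It thought the aryl group at C11 should also ease the barrier by stabilising the developing change at that carbon. I set that aside and turn to the calculation.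

I take the saddle point next. The calculation finds a single imaginary frequency of 1474i cm-1 there. The path runs in one stage. H3-C1 makes up 50% of the stretching of the two forming and breaking bonds in the imaginary mode, and H3-C3 makes up 50% of the stretching of the two forming and breaking bonds in the imaginary mode.

Now the breaking bond. I begin from H3-C3 measuring 1.11 Å at the reactant end of the path. The optimised structure carries H3-C3 measuring 1.37 Å at the transition state. The forecast of 1.37 Å for H3-C3 was exactly right, which counts as a hit.

Now the forming bond. The same structure has H3-C1 measuring 1.37 Å. The forecast of 1.42 Å for H3-C1 was 0.05 Å too long, which counts as a hit. The path ends with H3-C1 measuring 1.11 Å at the product end of the path.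

I need a measure for the bonds. By bond order is meant the Wiberg bond order in the IAO basis, by charge the IAO charge, at B3LYP-D3(BJ)/def2-SVP. The computed structure has H3-C1 with a bond order of 0.46 at the transition state and H3-C3 with a bond order of 0.45. H3-C1 has covered 48% of the way to its product bond order, and H3-C3 has covered 52% of the way to its product bond order. The two forming and breaking bonds have made 50% of their change in bond order on average. The blind forecast that the transition state would be central holds: the transition state is central. At the transition state, H3-C3 and H3-C1 are about equally far along.

I walk along the chain. Among the bonds drawn single in the reactant I note C3-C7 with a bond order of 1.36 at the transition state, C10-C4 with a bond order of 1.40 and C8-C11 with a bond order of 1.39. Among those drawn double I note C7-C10 with a bond order of 1.46, C4-C8 with a bond order of 1.44 and C11-C1 with a bond order of 1.34.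

Then the charges, each beside its start. For the moving atom I set 0.14 e on H3 at the reactant end of the path beside 0.16 e on H3 at the transition state. For the carbon it leaves, the pair is -0.39 e on C3 at the reactant end of the path and -0.33 e on C3 at the transition state. For the carbon that receives it, the pair is -0.28 e on C1 at the reactant end of the path and -0.33 e on C1 at the transition state.

Energy comes next. Unless something else is named, an energy here is an electronic energy at PBE0-D3(BJ)/def2-SVP on geometries from B3LYP-D3(BJ)/def2-SVP in the gas phase, and a barrier is counted from the reactant at its lowest located minimum. What separates the two ends? The calculation arrives at a reaction energy of -2.3 kcal/mol in electronic energy between the separate, relaxed molecules of the two sides at PBE0-D3(BJ)/def2-SVP//B3LYP-D3(BJ)/def2-SVP in the gas phase.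

Does the medium touch the barrier? Going from the gas phase to the SMD (solvation model based on density) continuum model of acetonitrile at B3LYP-D3(BJ)/def2-SVP, in electronic energy, moves the barrier, counted from the reactant at its lowest located minimum, by 0.4 kcal/mol, which counts as about the same. Going from the gas phase to the SMD (solvation model based on density) continuum model of toluene at B3LYP-D3(BJ)/def2-SVP, in electronic energy, moves the barrier, counted from the reactant at its lowest located minimum, by 0.0 kcal/mol, which counts as about the same.

Now the climb itself. On the geometries optimised at B3LYP-D3(BJ)/def2-SVP, the saddle point's and those of the minima on both sides, the barrier in electronic energy above the reactant at its lowest located minimum in the gas phase comes to 19.6 kcal/mol at B3LYP-D3(BJ)/def2-SVP, 22.1 kcal/mol at B3LYP/6-31G(d), 21.1 kcal/mol at B3LYP-D3(BJ)/6-31G(d), 22.4 kcal/mol at B3LYP-D3(BJ)/def2-TZVP and 17.9 kcal/mol at PBE0-D3(BJ)/def2-SVP. The blind forecast of 22.0 kcal/mol for the barrier in electronic energy above the reactant at its lowest located minimum at PBE0-D3(BJ)/def2-SVP//B3LYP-D3(BJ)/def2-SVP in the gas phase was 4.1 kcal/mol too high.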